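`C[C:7](C)=[N:4][C@H:3](O)[N:1](C)C>>C[C:7](C)(/[N:4]=[CH:3]/O)[N:1](C)C` Of the two nitrogen atoms, that of the imine group and that of the dimethylamino group, which is most negative and which most positive at the transition state of the three places? As drawn, the reactant `C[C:7](C)=[N:4][C@H:3](O)[N:1](C)C` is an isopropylidene imine whose nitrogen is bonded to a carbon that bears a hydroxyl group, a hydrogen and a dimethylamino group; the product is `C[C:7](C)(/[N:4]=[CH:3]/O)[N:1](C)C`. N1-C7 forms and C3-N1 breaks, and the reacting atoms make up a ring of four atoms at the transition state.

Atom by atom, the IAO charge, at B3LYP-D3(BJ)/def2-SVP, in e at the reactant end of the path, then at the transition state, then at the product end: C7 0.21, 0.30, 0.24; N4 -0.33, -0.61, -0.38; C3 0.28, 0.31, 0.22; N1 -0.26, -0.13, -0.26. N4 is the imine nitrogen, placed between the carbon with two methyl groups and the carbon with the hydroxyl group, and N1 is the nitrogen of the dimethylamino group; of the three places it is at the transition state that N4 is most negative: by 0.28 e against the reactant end of the path, by 0.23 e against the product end; of the three places it is at the transition state that N1 is most positive: by 0.13 e against the reactant end of the path, by 0.13 e against the product end. Signs left aside, there is more charge on the labelled atoms at the transition state than at the reactant end of the path or at the product end.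

Again reactant end, transition state, product end of the path: the Wiberg orders (IAO basis, at B3LYP-D3(BJ)/def2-SVP) of the bonds that change: N1-C7 0.02, 0.59, 0.98; C3-N1 0.99, 0.74, 0.00; C7-N4 1.86, 1.23, 0.95; C3-N4 1.00, 1.16, 1.85. The dimethylamino nitrogen is an end of both N1-C7 and C3-N1, the one bond to the carbon with two methyl groups, the other to the carbon with the hydroxyl group; among the bonds that form or break the one furthest along at the transition state is N1-C7, which forms, at 59% of its change in bond order; the one least far along is C3-N1, which breaks, at 25%. A synchronicity of 1 would mean that the bonds that form or break (N1-C7 and C3-N1) have all gone through the same share of their change in bond order at the transition state; it is 0.60, and the bonds that only change their order are not counted in it. Reactant end of the path, transition state, product end: in that order, the sum of the Wiberg orders of the changing bonds that end at one atom: N4 (C7-N4 and C3-N4): 2.86, 2.39, 2.80, the transition state's the lowest of the three; N1 (N1-C7 and C3-N1): 1.01, 1.33, 0.98, the transition state's the highest of the three. Of every 100 labelled atoms, in the steps computed for this set as this one was, that have two or more changing bonds and are more negative at the transition state than at either end of the path, the sum of these bonds' orders is lowest at the transition state, by 0.10 or more against both ends, in 95, neither lowest nor highest by that much in 5, and highest in 0; N4 is one of the 95 with the lowest sum at the transition state. For the passage of the dimethylamino group from C3 to C7, the calculation gives a 47.1 kcal/mol barrier in electronic energy above the minimum at the reactant end of the path at ωB97M-V/def2-TZVP//B3LYP-D3(BJ)/def2-SVP in the gas phase.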